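Look with me at the two reactants as drawn. One is `[C-:5]#[O+:8]`, a carbon and an oxygen joined by a triple bond, with the formal negative charge on carbon C5 and the positive one on O8. The other is `N[C:6](=O)[N:3]=[C:7]=O`: an amide carbonyl carbon, C6, carries an amino group on one side and the nitrogen N3 on the other, and N3 is doubly bonded to the isocyanate carbon, which carries its own oxygen. The nitrogen of the single bond C6-N3 sits between two carbonyl-type carbons.

What is the product? In both channels it is drawn as `NC(=O)C(=O)N=C=O`, with one extra carbonyl carbon between the amide carbon and the nitrogen. Where does that extra carbon come from? Here is the fork.

In channel 2, written `[C-:5]#[O+:8].N[C:6](=O)[N:3]=C=O>>N[C:6](=O)[C:5](=[O:8])[N:3]=C=O`, C5 goes in between C6 and N3. C5-C6 forms, C5-N3 forms, and C6-N3 breaks. C5, C6 and N3 make a three-membered ring at the transition state, with O8 outside it.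

In channel 1, written `[C-:5]#[O+:8].N[C:6](=O)[N:3]=[C:7]=O>>N[C:6](=O)[C:7](=O)[N:3]=[C:5]=[O:8]`, the isocyanate carbon C7 becomes the middle carbonyl. C7-C6 forms, N3-C5 forms, C6-N3 breaks, the drawn double bond C7-N3 drops to a single bond, and the triple bond C5-O8 drops to a double bond. C5 and O8 become the new isocyanate end on N3.

So you have questions. How far has each bond come at each saddle point? How high is each barrier? What charge does C5 carry?

A word on the quantities: the bond orders are of Wiberg's kind, in the IAO basis and the charges are IAO charges, at B3LYP-D3(BJ)/def2-SVP on the data set's geometries.

Take channel 2. On the two new bonds to C5: C5-C6 has made 74% of its change in bond order at the transition state of channel 2, and C5-N3 has made 22% of its change in bond order. For the breaking bond, C6-N3 has made 66% of its change in bond order. Setting the nitrogen's two bonds side by side, at the transition state of channel 2, C5-N3 is less advanced than C6-N3.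

Now channel 1. On its new bonds: N3-C5 has made 38% of its change in bond order at the transition state of channel 1, and C7-C6 has made 46% of its change in bond order. For the breaking bond, C6-N3 has made 82% of its change in bond order. Two comparisons are settled here: at the transition state of channel 1, C6-N3 is further along than N3-C5, and at the transition state of channel 1, C6-N3 is further along than C7-C6.

Where do the saddle points lie between the two sides? In the calculation the transition state is central in both channels.

Now the energies, and a convention for them: unless something else is named, an energy here is an electronic energy at B3LYP-D3/TZVP in the gas phase, and a barrier is counted from the separate reactants, each as the data set optimised it on its own. The energies are the RGD1 data set's own, at B3LYP-D3/TZVP; the set assigned each saddle point to its reaction with a trained classifier and reports no path followed from any of them at a DFT level; bond orders and charges are ours, at B3LYP-D3(BJ)/def2-SVP on the data set's geometries.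

The product is the same molecule in both channels, and the reaction energy in electronic energy at B3LYP-D3/TZVP in the gas phase (between the molecules of the two sides, each as the data set optimised it on its own) on channel 1, -8.3 kcal/mol, and that on channel 2, -8.3 kcal/mol, are about the same.

How high are the barriers? The computed result is that from channel 1 to channel 2 the barrier in electronic energy at B3LYP-D3/TZVP in the gas phase (above the separate reactants, each as the data set optimised it on its own) goes down by 12.6 kcal/mol, from 68.1 kcal/mol to 55.5 kcal/mol. The verdict: channel 2 has the lower barrier of the two channels told here.

What sets the two saddle points apart? Take the bond they share: the share of its change in bond order that C6-N3 has made at the transition state of channel 2, 66%, is smaller than that at the transition state of channel 1, 82%. Take the incoming carbon: the charge on C5 at the transition state of channel 1, 0.26 e, is more negative than that at the transition state of channel 2, 0.40 e.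

Does the charge on C5 go along with the barrier here?

In this pair the lower barrier in electronic energy at B3LYP-D3/TZVP in the gas phase goes with the more positive charge on C5 at the transition state.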